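Start with the groups around the reacting atoms, which you can read straight off the drawing: `CC[C@@H:1](CC#N)[C:8](=O)[CH:3]=[N+:2]=[N-:6]>>CC[C@@H:1](CC#N)[CH:3]=[C:8]=O.[N:2]#[N:6]`. As drawn, from left to right, this step is a Wolff rearrangement. What sits on C1? It is a stereocentre, and it carries an ethyl group, a cyanomethyl group, one hydrogen and the carbonyl carbon C8. And on C8? You find the carbonyl oxygen, with C1 on one side and C3 on the other. C3 carries one hydrogen and the diazo unit, in which N2 has the formal positive charge and N6 the formal negative charge. So the left side is a single molecule, a diazo ketone. What do you have on the right? There are two molecules: the ketene `CC[C@H:1]([CH:3]=[C:8]=O)CC#N` and dinitrogen `[N:2]#[N:6]`, whose N2-N6 is drawn as a triple bond, where the diazo unit has a double bond. Which bonds are gone? C3-N2 breaks, and C1-C8 breaks too. Which bond is new? C1-C3 forms, so C1 passes from C8 to C3. C8-C3 rises to a double bond. On the right, C3 carries C1, its hydrogen and C8, and C8 carries the oxygen through a double bond.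

A reaction energy is the difference between the separate, relaxed molecules of the two sides; only the level of the energy changes: the geometries are those of B3LYP-D3(BJ)/def2-SVP; the comparison is of electronic energies in the gas phase. At M06-2X/def2-TZVP this step's reaction energy is -31.7 kcal/mol; at ωB97M-V/def2-TZVP it is -33.0 kcal/mol; that is a shift of -1.3 kcal/mol. Over 110 counted steps of this class, shifts run from -1.6 kcal/mol to -1.2 kcal/mol in eight cases of ten, with a median of -1.4 kcal/mol; this step, one of those counted, lies inside that span. On a further step of the class, take 1.4 kcal/mol off its reaction energy at M06-2X/def2-TZVP to estimate the one at ωB97M-V/def2-TZVP, usually to within 0.2 kcal/mol (how far the span above reaches from its median); it is the shift's spread that the margin measures: how near either level comes to the true value is another matter. This step by the rule: -31.7 kcal/mol less 1.4 kcal/mol comes to -33.1 kcal/mol, where ωB97M-V/def2-TZVP gives -33.0 kcal/mol; 0.1 kcal/mol apart, inside the margin.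

How often such an estimate holds was counted on some computed cases of the class; for further cases it may hold less often.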